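On seeing the two structures, the forecaster thought of a four-centre swap of two single bonds. The drawn reaction is `[H]/N=[CH:7]\[CH:1]=O.[H]/N=[CH:3]\[NH2:4]>>[H]/N=[CH:7]\[CH:3]=N/[H].O=[CH:1][NH2:4]`, and partner A is `[H]/N=[CH:7]\[CH:1]=O`, which bears C1 and C7, and partner B is `[H]/N=[CH:3]\[NH2:4]`, which bears C3 and N4. Read off the structures, C1 is the aldehyde carbon and C7 the imine carbon joined to it. C3 is the amidine carbon and N4 its amino nitrogen. C1-C7 breaks and N4-C3 breaks, while C3-C7 forms and N4-C1 forms. The reacting atoms make a ring of four atoms at the transition state. The imine nitrogen on C7 and the imine nitrogen on C3 stay where they are.

The forecaster reasoned that the step exchanges two single bonds across a small ring and that no double bond is consumed in a cyclic fashion. It reasoned that such an exchange on one face of each partner should be disfavoured by the orbitals. The forecaster judged that no lone pair was placed to open an addition and elimination route unless charge were built up beforehand. From this it expected a very high barrier, which it counted from the complex of the two partners.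

On the driving force, the forecaster argued that an amide bond would replace an amidine bond and that one single bond between carbons would replace another. The products, a diimine and formamide, should then lie close in energy to the reactants or somewhat below them. The forecaster concluded that the saddle point would sit in the middle of the path.

For the two new bonds, the forecaster expected C3-C7 to be the longer one at the saddle point. It reasoned that a bond between two carbons is longer by nature, and that the amino nitrogen would reach readily toward the aldehyde carbon.

The calculation can now be followed item by item, beginning with geometry. The optimised saddle point has a single imaginary frequency of 579i cm-1, and the path runs in one stage. Among the forming bonds, the carbon-carbon contact comes out with C3-C7 measuring 1.97 Å at the transition state, to be set beside C3-C7 measuring 1.50 Å at the product end of the path. The blind forecast of 2.10 Å for C3-C7 at the transition state was 0.13 Å too long, which counts as a hit. The carbon-nitrogen contact is found with N4-C1 measuring 1.53 Å, against N4-C1 measuring 1.35 Å at the product end of the path. For this second distance, the blind forecast of 1.90 Å for N4-C1 at the transition state was 0.37 Å too long. The two breaking bonds show C1-C7 measuring 2.16 Å and N4-C3 measuring 1.59 Å.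

How far each bond has come is a matter of bond orders, and charges are IAO charges and bond orders are Wiberg bond orders in the IAO basis, at B3LYP-D3(BJ)/def2-SVP. In these terms C3-C7 has made 43% of its change in bond order at the transition state, and N4-C1 has made 62% of its change in bond order. For the breaking pair, C1-C7 has made 72% of its change in bond order, and N4-C3 has made 39% of its change in bond order. Over the whole ring, the four forming and breaking bonds have made 54% of their change in bond order on average. The same analysis yields a synchronicity of 0.84 at the transition state. As to where the saddle point lies on the path, the blind forecast that the transition state would be central holds: the saddle point is central.

Charge moves between the two molecules as well: partner B has given up 0.20 e of charge at the transition state. The frontier orbitals point the same way, because the gap from the HOMO of partner B to the LUMO of partner A at B3LYP-D3(BJ)/def2-SVP, 3.8 eV, is smaller than the gap from the HOMO of partner A to the LUMO of partner B at B3LYP-D3(BJ)/def2-SVP, 8.6 eV.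

The energies remain. A word on convention: what follows is electronic energy at M06-2X/def2-TZVP on geometries from B3LYP-D3(BJ)/def2-SVP in the gas phase wherever nothing else is named, with each barrier counted from the complex of the two partners. Between the two ends of the path the computation returns a reaction energy in electronic energy between the minima at the two ends of the path at M06-2X/def2-TZVP//B3LYP-D3(BJ)/def2-SVP in the gas phase that comes to -13.7 kcal/mol. A decomposition of the climb is available from the separated molecules: the 68.5 kcal/mol of electronic energy to distort partner A, the 25.8 kcal/mol of electronic energy to distort partner B and the electronic interaction energy of -26.9 kcal/mol between them add up to the barrier of 67.4 kcal/mol in electronic energy above the separated molecules at B3LYP-D3(BJ)/def2-SVP in the gas phase. From the complex, the climb to the four-membered saddle point amounts to a barrier of 75.3 kcal/mol in electronic energy above the complex of the two partners at M06-2X/def2-TZVP//B3LYP-D3(BJ)/def2-SVP in the gas phase. The blind forecast of 55.0 kcal/mol for the barrier in electronic energy above the complex of the two partners at M06-2X/def2-TZVP//B3LYP-D3(BJ)/def2-SVP in the gas phase was 20.3 kcal/mol too low.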